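`CC[C:3]1=[C:2](C#N)[C@H:1]2O[C@@H:9]1[CH:8]=[CH:6]2`

Notes on the oxygen-bridged bicycle. The cyano group sits on C2 and the ethyl group on C3, and a drawn double bond joins those two carbons. C2 is bonded to the bridgehead C1, and C3 is bonded to the bridgehead C9. An oxygen links C1 and C9. The remaining bridge is C6 and C8, a double bond with one hydrogen on each carbon and no substituent.

As drawn: `CC[C:3]1=[C:2](C#N)[C@H:1]2O[C@@H:9]1[CH:8]=[CH:6]2>>CC[c:3]1[c:2](C#N)[cH:1]o[cH:9]1.[CH:6]#[CH:8]`.

The step drawn here, read from left to right, is a retro-Diels-Alder loss of an alkyne from a 7-oxanorbornadiene to a furan.

Two bonds break, C1-C6 and C9-C8. The alkyne `[CH:6]#[CH:8]` leaves and the furan `CC[c:3]1[cH:9]o[cH:1][c:2]1C#N` stays. In the drawn furan, C1-C2 and C3-C9 rise to double bonds and C2-C3 drops to a single bond. C8-C6 is a triple bond in the alkyne.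

The forecaster reasoned that the two bonds would go in a single pericyclic event, and it expected one stage with no intermediate. The forecaster judged the reaction roughly thermoneutral to mildly downhill, so it expected a central transition state. The forecaster reasoned that stretching C1-C6 would put pi character at C1 in conjugation with the cyano-bearing C2. It expected that to be stabilised better than the same development at C9 beside the alkyl-bearing C3, so it expected C1-C6 to move ahead of C9-C8 along the path. The forecaster argued that two strong bonds would have to break before the furan's stabilisation arrived, and it guessed the barrier's height from that.

Now the calculation. Energies are given in electronic energy at B3LYP-D3(BJ)/def2-SVP in the gas phase, unless something else is named, and a barrier is counted from the minimum at the reactant end of the path. By bond order is meant the Wiberg bond order in the IAO basis, by charge the IAO charge.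

Start with C1-C6 and C9-C8 on the climb. 3% into the stretch of the path in which the bonds change, the electronic energy at B3LYP-D3(BJ)/def2-SVP in the gas phase stands at 6.9 kcal/mol above the minimum at the reactant end of the path; C1-C6 is 1.62 Å long (bond order 0.92), C9-C8 is 1.71 Å long (0.89).

How many stages does the path have? The blind forecast that the path would run in one stage holds: the path runs in one stage.

Where does the transition state lie? The transition state comes at 53% of the stretch of the path in which the bonds change. The blind forecast that the transition state would be central does not hold: judged by how far the bond changes have come, the transition state is late.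

And do C1-C6 and C9-C8 change together or one after the other? C1-C6 is half changed at 48% of the stretch of the path in which the bonds change, and C9-C8 is half changed at 43% of that stretch. The blind forecast that C1-C6 would change before C9-C8 along the path stays open: the calculation does not settle it.

How high is the climb? The calculation gives a barrier of 43.2 kcal/mol in electronic energy above the minimum at the reactant end of the path at ωB97M-V/def2-TZVP//B3LYP-D3(BJ)/def2-SVP in the gas phase. Beside it stands a barrier of 38.4 kcal/mol in electronic energy above the minimum at the reactant end of the path at B3LYP-D3(BJ)/def2-SVP in the gas phase. The blind forecast of 32.0 kcal/mol for the barrier in electronic energy above the minimum at the reactant end of the path at B3LYP-D3(BJ)/def2-SVP in the gas phase came out 6.4 kcal/mol too low.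

Now C1-C6 and C9-C8 again. 100% into the stretch of the path in which the bonds change, the electronic energy at B3LYP-D3(BJ)/def2-SVP in the gas phase stands at 22.6 kcal/mol above the minimum at the reactant end of the path; C1-C6 is 2.60 Å long (bond order 0.05), C9-C8 is 2.66 Å long (0.05). At 100% of that stretch the path is not yet at its end: the energy there lies 10.6 kcal/mol above the minimum at the product end of the path. The calculation finds a reaction energy of 12.0 kcal/mol in electronic energy between the minima at the two ends of the path at B3LYP-D3(BJ)/def2-SVP in the gas phase. At this level the reaction is uphill, so the forecaster's guess of roughly thermoneutral to mildly downhill does not hold.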